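The bonds to make and break in `C[C:7]1(C)[CH:9]=[CH:6][CH:5]=[C:8](C2CC2)[S:1]1>>C[C:7](C)=[CH:9]/[CH:6]=[CH:5]\[C:8](C1CC1)=[S:1]` come down to a single entry: S1-C7 breaks, and no new bond forms between atoms that were unconnected. The starting material is a ring of six atoms, one sulfur and five carbons, with two carbon-carbon double bonds in it. C7 is the saturated ring carbon: it carries two methyl groups and is joined to S1 on one side and C9 on the other. The other neighbour of S1 is C8, a doubly bonded ring carbon that carries a cyclopropyl group. C9, C6 and C5 each carry one hydrogen, with the double bonds drawn between C9 and C6 and between C5 and C8. When the ring opens, the double bonds shift along the chain. C9-C6 drops to a single bond, and C5-C8 drops to a single bond. C7-C9 rises to a double bond, which leaves C7 as the dimethyl end of the chain. C6-C5 rises to a double bond, drawn cis. S1-C8 rises to a double bond, which leaves the sulfur at the other end as a thiocarbonyl, bonded to C8 alone.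

Of this reaction's class 37 reactions are computed by us and summarised on a card (the numbers of one class's reactions, counted together); each is, as drawn, a six-electron ring opening of a 2H-thiopyran, in which the bond from sulfur to the saturated ring carbon breaks, to an open-chain thiocarbonyl compound with a cis middle double bond; they all start from 2,2-dimethyl-2H-thiopyran, a 2,2-dimethyl-2H-thiopyran with one further group at position 3, 4, 5 or 6, or a 2H-thiopyran whose only group stands at position 6. A barrier counts from the minimum at the reactant end of the path; all energies are electronic, at ωB97M-V/def2-TZVP//B3LYP-D3(BJ)/def2-SVP in the gas phase. Half of the card's barriers lie under 31.6 kcal/mol, half over it; the middle eight tenths reach from 30.2 kcal/mol to 32.4 kcal/mol. The card's test on itself: each member is left out in turn and given the median of the others; the mean absolute error is 1.2 kcal/mol, and 89% of the estimates lie within two kcal/mol. Estimated from the other members alone, this reaction's barrier is 31.6 kcal/mol. Computed, this reaction's barrier comes to 30.5 kcal/mol. This reaction's barrier falls inside the span of eight of ten of the card's barriers. Estimate and calculation lie 1.1 kcal/mol apart, the estimate too high; on the mean the card errs by 1.2 kcal/mol, so this miss is about as large. At the saddle point, for S1-C7 the card's middle eight tenths run from 2.61 Å to 2.70 Å, the card's estimate is 2.65 Å, the calculated length 2.59 Å.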